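`C[BH-:8](C)[N+:7](c1cccc(Cl)c1)=[CH2:5]`

What stays the same in both reactions is the reacting core. A boron atom, B8, carries two methyl groups and the hydrogen H8 and is bonded to N7, and N7 is double-bonded to the methylene carbon C5. For one member the reaction is drawn as `C[BH-:8](C)[N+:7](c1cccc(Cl)c1)=[CH2:5]>>C[B:8](C)[N:7](c1cccc(Cl)c1)[CH3:5]`, and for the other as `COC(=O)C[N+:7]([BH-:8](C)C)=[CH2:5]>>COC(=O)C[N:7]([B:8](C)C)[CH3:5]`. In each, H8 passes from boron to carbon: H8-C5 forms, B8-H8 breaks, and C5-N7 drops to a single bond.

Only the group on N7 differs. In the 3-chlorophenyl member a ring carbon is bonded to N7; in the (methoxycarbonyl)methyl member it is a methylene carbon carrying the ester group. Where does that group sit relative to the reacting atoms? It stands on neither C5 nor B8, the two atoms that exchange H8. It stands on the atom between them, next to both.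

What has to be known, then? Does a change at N7 reach the barrier at all, and in which direction? What does it do at the transition state, bond by bond? And where does each step end?

The energies need a stated convention, and one serves throughout. The setting, unless another is named: electronic energy, ωB97M-V/def2-TZVP//B3LYP-D3(BJ)/def2-SVP, the gas phase, with a barrier measured from the reactant at its lowest located minimum.

The barrier comes first, with one value for each member. From the 3-chlorophenyl member to the (methoxycarbonyl)methyl member the barrier in electronic energy above the reactant at its lowest located minimum at ωB97M-V/def2-TZVP//B3LYP-D3(BJ)/def2-SVP in the gas phase goes up by 1.5 kcal/mol, from 24.9 kcal/mol to 26.4 kcal/mol.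

That pair of values is a statement about energies, and the structures at the two saddle points still have to be looked at. For those, one definition is needed. By bond order is meant the Wiberg bond order in the IAO basis, at B3LYP-D3(BJ)/def2-SVP.

Where on the path does the saddle point stand? The transition state is early in both members.

Now the bonds, one at a time. H8 arrives at C5, so how far has H8-C5 come in each member? H8 departs from B8, so how far has B8-H8 come? And how evenly do the two change? The two members are about the same in the mean share of their change in bond order that the two forming and breaking bonds have made, the share of its change in bond order that H8-C5 has made, the share of its change in bond order that B8-H8 has made and the synchronicity, all at the transition state.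

That leaves the far end of the path. The products are `C[B:8](C)[N:7]([CH3:5])c1cccc(Cl)c1` and `COC(=O)C[N:7]([CH3:5])[B:8](C)C`, each with C5 now a methyl group on N7 and B8 bonded to two methyl groups and N7. Where do the two steps end? The reaction energy in electronic energy between the reactant and the product, each at its lowest located minimum at ωB97M-V/def2-TZVP//B3LYP-D3(BJ)/def2-SVP in the gas phase for the 3-chlorophenyl member, -38.5 kcal/mol, is lower than that for the (methoxycarbonyl)methyl member, -37.0 kcal/mol.

One check remains, on the method that produced the geometries: it gives a barrier of its own for each member. The barrier in electronic energy above the reactant at its lowest located minimum at B3LYP-D3(BJ)/def2-SVP in the gas phase for the (methoxycarbonyl)methyl member, 27.3 kcal/mol, is higher than that for the 3-chlorophenyl member, 24.6 kcal/mol.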